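The forecaster could see the structures, the bonds that change, the level and the medium. It could see no number of the calculation. I start where it started. The reaction as drawn is `N[C:3](N)=[N:1]O.C[O:8][CH:2](C)C>>C[O:8][C:3](N)(N)[N:1](O)[CH:2](C)C`. Partner A is `C[O:8][CH:2](C)C`, which bears C2 and O8, and partner B is `N[C:3](N)=[N:1]O`, which bears N1 and C3.

I read the drawing. C2 carries two methyl groups and O8, and O8 carries a third methyl group. C3 carries two amino groups and a double bond to N1. N1 carries a hydroxyl group. Now the changes. C2-N1 forms. O8-C3 forms. C2-O8 breaks. C3-N1 drops to a single bond. So O8 moves from C2 to C3, and N1 takes its place on C2. At the transition state the reacting atoms C2, N1, C3 and O8 make a ring of four atoms.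

Now the forecaster's reasoning. It reasoned that nothing would catalyse this step. The forecaster assumed that no proton would move. It reasoned that a neutral ether oxygen would have to leave C2 and attack C3 in the same motion. It pictured N1 and the departing O8 on the same side of C2, a poor geometry for displacement at a secondary carbon. It thought that the amino groups would make C3 reluctant to accept O8. The forecaster concluded that this step would be among the least favourable one can draw. It guessed a value for the barrier on that reasoning.

The geometry came next for the forecaster. It expected the ether bond to be largely broken before C3 accepted O8. It expected O8-C3 to be the shorter of the two new bonds. It expected C2-N1 to stay longer, since substitution at a secondary carbon should trail. It judged that the new bonds would be largely made and the ether bond essentially gone. The forecaster expected a late transition state.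

Now the calculation, and I take the height of the climb. I fix the convention: the level is ωB97M-V/def2-TZVP//B3LYP-D3(BJ)/def2-SVP in the gas phase and the energies are given in electronic energy, unless something else is named; a barrier is counted from the complex of the two partners. I split the climb by partner. The electronic distortion energy of partner A at B3LYP-D3(BJ)/def2-SVP in the gas phase, 64.7 kcal/mol, is larger than that of partner B, 28.9 kcal/mol. Against that stands an electronic interaction energy of -19.3 kcal/mol between the two distorted partners at the transition state at B3LYP-D3(BJ)/def2-SVP in the gas phase. The 64.7 kcal/mol of electronic energy to distort partner A, the 28.9 kcal/mol of electronic energy to distort partner B and the electronic interaction energy of -19.3 kcal/mol between them add up to the barrier of 74.3 kcal/mol in electronic energy above the separated molecules at B3LYP-D3(BJ)/def2-SVP in the gas phase. I commit to the height of the step: the calculation gives an 89.7 kcal/mol barrier in electronic energy above the complex of the two partners at ωB97M-V/def2-TZVP//B3LYP-D3(BJ)/def2-SVP in the gas phase. The blind forecast of 58.0 kcal/mol for the barrier in electronic energy above the complex of the two partners at ωB97M-V/def2-TZVP//B3LYP-D3(BJ)/def2-SVP in the gas phase lies 31.7 kcal/mol under the calculated value. The step ends with a reaction energy of 6.5 kcal/mol in electronic energy between the minima at the two ends of the path at ωB97M-V/def2-TZVP//B3LYP-D3(BJ)/def2-SVP in the gas phase.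

Now the saddle point itself. On the nitrogen side, the optimised structure has C2-N1 measuring 2.55 Å at the transition state. The forecast of 2.15 Å for C2-N1 is 0.40 Å shorter than the calculated value. On the oxygen side, the computed geometry shows O8-C3 measuring 1.61 Å. The forecast of 1.85 Å for O8-C3 is 0.24 Å longer than the calculated value. The third length belongs to the breaking bond. It starts from C2-O8 measuring 1.43 Å at the reactant end of the path and arrives at C2-O8 measuring 2.07 Å at the transition state. C2-O8 at the transition state, 2.07 Å, is longer than O8-C3, 1.61 Å.

I turn to bond orders and charges. The bond orders are of Wiberg's kind, in the IAO basis and the charges are IAO charges, at B3LYP-D3(BJ)/def2-SVP. The two new bonds stand apart: the bond order of O8-C3 at the transition state, 0.62, is larger than that of C2-N1, 0.31. The other two bonds in the ring show a C2-O8 bond order of 0.33 at the transition state and a C3-N1 bond order of 1.17. Charge moves between the partners. Partner A has given up 0.10 e of charge at the transition state, and partner B has taken up 0.10 e of charge at the transition state. Beside that I set the orbitals: the gap from the HOMO of partner B to the LUMO of partner A at B3LYP-D3(BJ)/def2-SVP, 6.9 eV, is smaller than the gap from the HOMO of partner A to the LUMO of partner B at B3LYP-D3(BJ)/def2-SVP, 8.3 eV.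

One question remains: how far along is each bond? I go bond by bond. C2-N1 has made 32% of its change in bond order at the transition state. O8-C3 has made 70% of its change in bond order. C2-O8 has made 65% of its change in bond order. By this measure the forecast that the ether bond would be largely broken before C3 accepted O8 does not hold: the two changes are about equally far along. I put the three on one scale: the three forming and breaking bonds have made 56% of their change in bond order on average. The blind forecast that the transition state would be late does not hold: the transition state is central.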